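I begin with what is drawn. The first molecule is `O=Cc1cccc([C:4]#[N+:5][S-:8])c1`. C4 carries the aryl ring, and the formyl group stands on that ring. N5 sits next to C4 with a formal plus charge. S8 is the terminal atom, with a formal minus charge and no substituent. The second molecule is `Br[C:3]#[CH:1]`. C3 carries the bromine. C1 carries only a hydrogen. No bond of the formyl group changes, so I leave it aside.

Two bonds must form, and the alkyne can turn two ways. I take one orientation. C4-C3 forms and S8-C1 forms. This is the substituted carbon at carbon path: `O=Cc1cccc([C:4]#[N+:5][S-:8])c1.Br[C:3]#[CH:1]>>O=Cc1cccc(-[c:4]2[n:5][s:8][cH:1][c:3]2Br)c1`. I take the other orientation. C4-C1 forms and S8-C3 forms. This is the substituted carbon at sulfur path: `O=Cc1cccc([C:4]#[N+:5][S-:8])c1.Br[C:3]#[CH:1]>>O=Cc1cccc(-[c:4]2[n:5][s:8][c:3](Br)[cH:1]2)c1`. Each product is a five-membered ring with nitrogen and sulfur side by side. The first puts the bromine on the ring carbon next to the aryl-bearing carbon. The second puts the bromine on the ring carbon next to sulfur. That is the fork, and I fix it in my mind before going on.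

Here is what one would expect from the structures alone. The forecaster reasoned that bromine on C3 would be pushed toward the aryl ring if C3 came up against C4. The forecaster reasoned that the sulfur end would tolerate a substituent on its partner carbon at little cost. The forecaster argued that C1 would be the more electron-poor carbon with the larger coefficient in the empty orbital. The forecaster thought that electrophilic C4 would prefer to meet C1 and that soft S8 would pair with C3. The forecaster judged that both effects would point the same way. The forecaster expected that the substituted carbon at sulfur path would have the lower barrier. The forecaster judged that the other path would lie above it by a definite gap.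

The level is ωB97M-V/def2-TZVP//B3LYP-D3(BJ)/def2-SVP in the gas phase and the energies are given in electronic energy, unless something else is named; a barrier is counted from the separated molecules. On the direction, the blind forecast that the substituted carbon at sulfur path would have the lower barrier does not hold: the barrier in electronic energy above the separated molecules at ωB97M-V/def2-TZVP//B3LYP-D3(BJ)/def2-SVP in the gas phase on the substituted carbon at carbon path, 10.7 kcal/mol, is lower than that on the substituted carbon at sulfur path, 11.8 kcal/mol. The blind forecast of 2.0 kcal/mol for the gap by which the substituted carbon at sulfur path would lie below the other, both barriers taken in electronic energy above the separated molecules at ωB97M-V/def2-TZVP//B3LYP-D3(BJ)/def2-SVP in the gas phase, came out 3.1 kcal/mol too large.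

I write the comparison down plainly. The substituted carbon at carbon path is favoured over the substituted carbon at sulfur path, of the paths computed: the barrier in electronic energy above the separated molecules at ωB97M-V/def2-TZVP//B3LYP-D3(BJ)/def2-SVP in the gas phase of the substituted carbon at carbon path lies 1.1 kcal/mol below that of the substituted carbon at sulfur path.

Now I go to the transition states and ask how far each bond has come. Bond orders are Wiberg bond orders in the IAO basis, at B3LYP-D3(BJ)/def2-SVP. I take the orientation with bromine next to the aryl carbon and find C4-C3 at 2.39 Å and S8-C1 at 2.68 Å at the transition state of the substituted carbon at carbon path. S8-C1 and C4-C3 are about equally far along at the transition state of the substituted carbon at carbon path. I turn to the other orientation and find C4-C1 at 2.33 Å and S8-C3 at 2.78 Å at the transition state of the substituted carbon at sulfur path. C4-C1 and S8-C3 are about equally far along at the transition state of the substituted carbon at sulfur path. Where do these saddle points stand on the way to the products? The transition state is early in both paths. I set the two side by side. The two paths are about the same in the mean share of their change in bond order that the two forming bonds have made and the synchronicity, all at the transition state.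

What about the products? The reaction energy in electronic energy between the separate, relaxed molecules of the two sides at ωB97M-V/def2-TZVP//B3LYP-D3(BJ)/def2-SVP in the gas phase on the substituted carbon at sulfur path, -92.2 kcal/mol, and that on the substituted carbon at carbon path, -91.5 kcal/mol, are about the same. I end on the barriers once again: the barrier in electronic energy above the separated molecules at B3LYP-D3(BJ)/def2-SVP in the gas phase on the substituted carbon at sulfur path, 7.9 kcal/mol, and that on the substituted carbon at carbon path, 7.2 kcal/mol, are about the same.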